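A: Take what is drawn: `C[c:7]1[n:6][n:2][c:9](-c2ccc(C(=O)NCc3ccc(-c4cnco4)cc3)cc2)[n:11][n:3]1.C1C[C@@H]2C[C@H]1[CH:4]=[CH:10]2>>C[C@:7]12[N:6]=[N:2][C@:9](c3ccc(C(=O)NCc4ccc(-c5cnco5)cc4)cc3)([N:11]=[N:3]1)[C@@H:4]1[C@H]3CC[C@H](C3)[C@H:10]21`.

B: What can be read off that?

A: The substrate has a six-membered ring of two carbons and four nitrogens. C7 carries the methyl group, and C9 carries the aryl group, whose para position bears the amide. In the norbornene, C4 and C10 are the two carbons of the double bond.

B: And on the right-hand side?

A: C9-C4 and C7-C10 are new bonds. C4-C10 becomes single. N6-N2 and N11-N3 rise to double bonds. In the product C7 and C9 are joined by three bridges: N6 and N2, N3 and N11, and C10 and C4.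

A: Read left to right, the step is a cycloaddition of an alkene to a tetrazine, as far as the bicycle that still holds nitrogen.

B: Someone sees only these drawings. What would that reader make of the barrier?

A: The forecaster saw the drawings, the bonds that change, the method and what was asked, but no number. The forecaster reasoned that the four ring nitrogens should lower the acceptor orbital of the tetrazine. It expected the norbornene double bond to pay a small distortion cost. The forecaster thought that the aryl group with its amide should help slightly. It expected the methyl group to donate weakly. The forecaster reasoned that an electronic energy would carry no entropy penalty. It concluded that the barrier should be low.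

B: Would the two forming bonds be alike?

A: The forecaster expected them to differ, since the substituents differ. It reasoned that C7 should be easier to pyramidalise, having no conjugation to lose. It expected C9 to stay planar for longer to keep its overlap with the aryl ring. It concluded that C7-C10 should be somewhat shorter than C9-C4.

B: Now the calculation. How large is the barrier?

A: Behind the structures and energies stands OrbMol v2 (a neural network potential). The potential mimics ωB97M-V with def2-TZVPD. A small network taught on similar steps at the potential's target DFT level corrected geometries and energies alike. Gas-phase electronic energy is meant, measured from the isolated molecules. The calculation yields a barrier that comes to 8.3 kcal/mol. The blind forecast of 9.0 kcal/mol for the barrier turned out 0.7 kcal/mol too high. A single starting conformer stands behind the barrier.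

B: And the two sides of the equation, set against each other?

A: For those, the computed figure is a reaction energy that comes to -29.0 kcal/mol between the separate, relaxed molecules of both sides.

B: What does the saddle point look like? Which bonds have changed, and how far?

A: Charges and Wiberg bond orders were taken from GFN2-xTB. The two bonds that form show C9-C4 with a bond order of 0.26 at the saddle and C7-C10 with a bond order of 0.30. The alkene bond appears as C4-C10 with a bond order of 1.52. The two nitrogen-nitrogen bonds come in with N6-N2 with a bond order of 1.56 and N11-N3 with a bond order of 1.51. On the aryl side of the ring stand N2-C9 with a bond order of 1.22 and C9-N11 with a bond order of 1.26. On the methyl side stand C7-N6 with a bond order of 1.22 and C7-N3 with a bond order of 1.25.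

B: Now the distances. What separates C9 and C4 in the transition state?

A: The optimised structure has C9-C4 measuring 2.21 Å at the saddle point. The guess of 2.31 Å for C9-C4 was 0.10 Å too long.

B: And the other pair of carbons?

A: C7-C10 in the transition state, 2.14 Å, is shorter than C9-C4, 2.21 Å. The blind forecast of 2.20 Å for C7-C10 at the saddle point proved 0.06 Å too long.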